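Notes to self on one step, as drawn: `[Br:3][CH2:8]CCC[N:7](C1COC1)CCNc1c2cc(C)ccc2nc(c1)N1Cc2cc(F)ccc2CCC1>>[N+:7]1([CH2:8]CCC1)(C1COC1)CCNc1cc(N2Cc3cc(ccc3CCC2)F)nc2ccc(C)cc12.[Br-:3]`

The forecaster reasoned at once that a neutral molecule turning into an ion pair should pay a penalty for its developing charges, and it judged that penalty the main source of the barrier. It expected the same penalty to give substantial stretching of C8-Br3 and a clearly formed N7-C8 at the saddle point. The forecaster argued that the tether should hold the nitrogen lone pair close to C8 and cost little translational entropy. It thought that freezing the chain rotors would cost some free energy. The forecaster judged five-membered closure favourable, and it judged bromide a good leaving group on an unhindered primary C8. The forecaster assumed that the oxetane ring would be mildly electron-withdrawing and would slightly offset the benefit of a trialkyl amine. It pictured the hydrogen on the quinoline-side nitrogen reaching the departing bromide through the flexible linker, and it expected the aromatic system to help with the separating charge. It reasoned that the reactant might enjoy some of that contact too, so the gain should be only partial. The forecaster expected that help for the bromide to favour a fairly long C8-Br3. The forecaster concluded that N7-C8 would be clearly advanced at the saddle point but short of its final length.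

The drawing shows a cyclisation in which an amine drives out bromide from its own chain. The product is a cation carrying a five-membered ring, with bromide as its counterion.

Now the calculation. The source of geometries and energies is the neural network potential OrbMol v2. For the energies, counting starts at the minimum at the start of the path, with gas-phase free energy (Grimme's treatment of low modes, at 298 K and 1 atm), save where noted. Overall the step comes with a -3.4 kcal/mol reaction energy between the two end minima, the products staying together as an ion pair. For the climb, the computation finds a barrier that comes to 28.6 kcal/mol. The blind forecast of 21.0 kcal/mol for the barrier lies 7.6 kcal/mol under the calculated value. The path started from one starting conformer.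

On to the geometry, with one note on terms: bond orders are of Wiberg's kind, from GFN2-xTB. The reactant side shows C8-Br3 measuring 1.95 Å at the reactant end, and the saddle point has a C8-Br3 length of 2.55 Å in the transition state. That picture also carries a bond order of 0.53 for C8-Br3. The guess of 2.52 Å for C8-Br3 is 0.03 Å shorter than the calculated value.

The new bond comes next. The product side has N7-C8 measuring 1.52 Å at the path's product end, and the saddle point has N7-C8 of length 2.00 Å in the transition structure. The same structure carries a bond order of 0.34 for N7-C8. The forecast of 2.05 Å for N7-C8 is 0.05 Å longer than the calculated value. The potential was fitted to ωB97M-V in def2-TZVPD.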